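`COC[C:9]#[N+:3][N-:8][C:6]1=[C:2]([CH3:7])CCC1`

One bond has to form and one has to break: H7-C9 forms and H7-C7 breaks, as drawn in `COC[C:9]#[N+:3][N-:8][C:6]1=[C:2]([CH3:7])CCC1>>COC/[CH:9]=[N:3]/[N:8]=[C:6]1/CCC[C:2]1=[CH2:7]`. The reactant `COC[C:9]#[N+:3][N-:8][C:6]1=[C:2]([CH3:7])CCC1` carries a methoxymethyl group on C9, the carbon at one end of the chain C9, N3, N8. C9 is triply bonded to N3, which bears a formal positive charge, and N3 is singly bonded to N8, which bears a formal negative charge. N8 is attached to C6, a member of a five-membered ring of carbon atoms, and C6 is doubly bonded to its ring neighbour C2. C2 bears the methyl carbon C7, and H7 is one of the three hydrogens on C7. The atoms C7, C2, C6, N8, N3 and C9 form one connected chain, with the carbon that holds H7 in the reactant at one end and the carbon that holds it in the product at the other. The product `[CH2:7]=[C:2]1CCC/[C:6]1=[N:8]/[N:3]=[CH:9]/COC` has no formal charges. C9 bears the former H7 and a double bond to N3, N8 has a double bond to C6, and C2 carries an exocyclic methylene group built from C7. In the drawing, C7-C2 and C6-N8 each rise to a double bond, and C2-C6 drops to a single bond.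

The step drawn here, read from left to right, is a [1,6] shift of hydrogen from a methyl group, cis to the dipole on the far carbon of the vinyl group, to the nitrile carbon of an N-vinyl nitrile imine, giving an azine. This shift is one of two rival steps of this nitrile imine, and this calculation does not show it to beat the other, ring closure to a 4H-pyrazole.

The setting, unless another is named: electronic energy, B3LYP-D3(BJ)/def2-SVP, the gas phase, with a barrier measured from the minimum at the reactant end of the path. Throughout, by bond order is meant the Wiberg bond order in the IAO basis, by charge the IAO charge. Along the path the atom to watch is H7, with its two partners C7 and C9. At 1% of the stretch of the path in which the bonds change, the electronic energy at B3LYP-D3(BJ)/def2-SVP in the gas phase is 9.6 kcal/mol above the minimum at the reactant end of the path, with H7-C9 at 2.00 Å (bond order 0.05), H7-C7 at 1.11 Å (0.90).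

How high is the transition state that H7 passes on its way from C7 to C9? The climb comes to a 22.6 kcal/mol barrier above the minimum at the reactant end of the path, in electronic energy at B3LYP-D3(BJ)/def2-SVP in the gas phase. Beside it stands a 24.5 kcal/mol barrier above the minimum at the reactant end of the path, in electronic energy at ωB97M-V/def2-TZVP//B3LYP-D3(BJ)/def2-SVP in the gas phase.

Where on the path does that transition state lie? Early or late is judged here by the bond orders: on average the two forming and breaking bonds have come 50% of their way at the transition state (early under 40%, late over 60%), which makes it central; the place on the way, in per cent of the stretch, is a second measure. On the second measure, 47% of the stretch of the path in which the bonds change lies before the transition state. What lengths and bond orders do H7-C9 and H7-C7 have there? At 47% of the stretch of the path in which the bonds change, the electronic energy at B3LYP-D3(BJ)/def2-SVP in the gas phase is 22.6 kcal/mol above the minimum at the reactant end of the path, with H7-C9 at 1.35 Å (bond order 0.45), H7-C7 at 1.37 Å (0.47).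

Then the bond to look at is H7-C7, on the product side of the transition state. At 77% of the stretch of the path in which the bonds change, the electronic energy at B3LYP-D3(BJ)/def2-SVP in the gas phase is 12.6 kcal/mol above the minimum at the reactant end of the path, with H7-C9 at 1.11 Å (bond order 0.83), H7-C7 at 1.88 Å (0.07). The path goes on beyond the point at 77% of that stretch: the energy there is still 34.1 kcal/mol above the minimum at the product end of the path. The calculation gives a reaction energy of -21.5 kcal/mol between the minima at the two ends of the path, in electronic energy at B3LYP-D3(BJ)/def2-SVP in the gas phase.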